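What exactly is "the barrier" of this step, when one saddle point can be quoted as several different numbers?

Let us begin with the drawing: `CO[C:6]1=[CH:4]C[CH:7]=[CH:5]1.c1coc(C[CH:9]=[O:1])n1>>CO[C:6]1=[CH:5][C@@H:7]2C[C@H:4]1[O:1][C@H:9]2Cc1ncco1`. The methoxy group sits on C6, which is bonded to C4, one reacting end of the five-membered ring. The ring's methylene joins C4 to C7, the other reacting end. On the aldehyde, C9 carries O1 and a methylene that leads to the oxazole ring. C7-C9 forms, C4-O1 forms, and C5-C6 rises to a double bond. C7-C5 drops to a single bond, C6-C4 drops to a single bond, and C9-O1 drops to a single bond.

The step drawn here, read from left to right, is a hetero-Diels-Alder reaction of a diene with a heterodienophile.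

The forecaster reasoned that the ring should hold the diene in a favourable geometry. It reasoned that the aldehyde should be only weakly activated, and that joining C4 to the oxygen should be the less favourable orientation. The forecaster concluded that these points would decide its figure for an uncatalysed barrier. The forecaster expected energy to be released when a carbonyl pi bond and a carbon-carbon pi bond give way to two new single bonds. The forecaster reasoned that the strong carbonyl pi bond and the partly lost enol ether conjugation would hold that release in check.

Now we fix our convention: the setting, unless another is named: electronic energy, ωB97M-V/def2-TZVP//B3LYP-D3(BJ)/def2-SVP, the gas phase, with a barrier measured from the separated molecules. The path computed for this step runs through the exo saddle point, though the endo one is lower in energy. The calculation gives a barrier of 23.8 kcal/mol in electronic energy above the separated molecules at ωB97M-V/def2-TZVP//B3LYP-D3(BJ)/def2-SVP in the gas phase. The blind forecast of 27.0 kcal/mol for the barrier in electronic energy above the separated molecules at ωB97M-V/def2-TZVP//B3LYP-D3(BJ)/def2-SVP in the gas phase lies 3.2 kcal/mol over the calculated value.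

Next we add the vibrational terms, one kind of energy at a time. Zero-point energy brings a barrier of 26.3 kcal/mol in electronic energy with zero-point energy above the separated molecules at ωB97M-V/def2-TZVP//B3LYP-D3(BJ)/def2-SVP in the gas phase. Enthalpy brings a barrier of 25.4 kcal/mol in enthalpy above the separated molecules at ωB97M-V/def2-TZVP//B3LYP-D3(BJ)/def2-SVP in the gas phase. Free energy brings a barrier of 39.8 kcal/mol in free energy (harmonic, 1 atm) above the separated molecules at ωB97M-V/def2-TZVP//B3LYP-D3(BJ)/def2-SVP in the gas phase.

The treatment of low modes after Grimme gives each vibration an entropy between that of a harmonic oscillator and that of a free rotor, closer to the rotor the softer the vibration, while zero-point energy and enthalpy stay harmonic. With that treatment we reach a barrier of 40.6 kcal/mol in free energy (low modes after Grimme, 1 atm) above the separated molecules at ωB97M-V/def2-TZVP//B3LYP-D3(BJ)/def2-SVP in the gas phase.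

The standard state is the last term to change. The harmonic treatment then yields a barrier of 37.9 kcal/mol in free energy (harmonic, 1 M) above the separated molecules at ωB97M-V/def2-TZVP//B3LYP-D3(BJ)/def2-SVP in the gas phase. Its counterpart after Grimme is a barrier of 38.7 kcal/mol in free energy (low modes after Grimme, 1 M) above the separated molecules at ωB97M-V/def2-TZVP//B3LYP-D3(BJ)/def2-SVP in the gas phase.

There is also the question of where the count starts. The two partners can start from the complex that they form. From that minimum we find a barrier of 31.6 kcal/mol in electronic energy above the complex of the two partners at ωB97M-V/def2-TZVP//B3LYP-D3(BJ)/def2-SVP in the gas phase. The same start in free energy gives a barrier of 34.4 kcal/mol in free energy (low modes after Grimme, 1 M) above the complex of the two partners at ωB97M-V/def2-TZVP//B3LYP-D3(BJ)/def2-SVP in the gas phase.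

How far apart do the two zeros lie? Counted from the complex of the two partners the barrier in electronic energy at B3LYP-D3(BJ)/def2-SVP in the gas phase is 11.0 kcal/mol higher than counted from the separated molecules. The depth of the complex is no sharp number here: in a double-zeta basis close partners borrow each other's basis functions, and that lowers both the complex and the transition state by a few kcal/mol against the separated molecules.

Where does the step lead? The separated molecules give a reaction energy that comes to -13.7 kcal/mol in electronic energy between the separate, relaxed molecules of the two sides at ωB97M-V/def2-TZVP//B3LYP-D3(BJ)/def2-SVP in the gas phase. The blind forecast of -14.0 kcal/mol for the reaction energy in electronic energy between the separate, relaxed molecules of the two sides at ωB97M-V/def2-TZVP//B3LYP-D3(BJ)/def2-SVP in the gas phase lies 0.3 kcal/mol under the calculated value and counts as a hit. The path itself has a reaction energy that comes to -2.0 kcal/mol in electronic energy between the minima at the two ends of the path at ωB97M-V/def2-TZVP//B3LYP-D3(BJ)/def2-SVP in the gas phase. Its two ends also show a reaction energy that comes to 3.2 kcal/mol in electronic energy between the minima at the two ends of the path at B3LYP-D3(BJ)/def2-SVP in the gas phase.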